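Question: which bonds are made and broken in `c1ccc(CS[C:9]([O:2][CH2:3][CH:8]=[CH2:1])=[S:6])cc1>>c1ccc(CS[C:9](=[O:2])[S:6][CH2:1][CH:8]=[CH2:3])cc1`, and what does each reacting atom carry once the step is complete?

The bond S6-C1 has to be made and the bond O2-C3 has to be broken. The step drawn here, read from left to right, is a concerted [3,3] rearrangement of an O-allylic thiono compound to the S-allylic thiolo compound. The reactant is a dithiocarbonate with C9 as its central carbon. C9 is double-bonded to S6, single-bonded to O2, and joined to a third substituent, a sulfur that carries a benzyl group, which is a methylene on a phenyl ring. O2 carries the allyl chain, in which C3 is a methylene bonded to O2, C8 bears one hydrogen, and C1 is the terminal methylene of the C8-C1 double bond. In the same step C9-O2 rises to a double bond, S6-C9 drops to a single bond, C3-C8 rises to a double bond and C8-C1 drops to a single bond. At the saddle point S6, C9, O2, C3, C8 and C1 form a ring of six atoms, a boat. In the product C9 is a carbonyl carbon bearing two sulfurs, S6 carries the chain through C1, and C3 is the new terminal methylene.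

In this class one molecule passes through the saddle point; its barriers here are measured from the reactant at its lowest located minimum, at B3LYP-D3(BJ)/def2-SVP, on that level's own geometries and harmonic frequencies, the gas ideal at 1 atm, 298.15 K. To reach a free energy of activation the electronic barrier is corrected for zero-point energy, for thermal enthalpy and, through minus the temperature times its change, for entropy. In electronic energy the barrier is 23.3 kcal/mol, in free energy 21.9 kcal/mol: this step's correction comes to -1.4 kcal/mol. Counted over 236 of the class's steps, the correction has a median of -0.9 kcal/mol; the middle four fifths reach from -1.6 kcal/mol to -0.1 kcal/mol; the step told here lies inside that range. With 0.9 kcal/mol taken off, the electronic barrier met the barrier in free energy within 0.8 kcal/mol in at least four of five counted steps; the same serves for a further step of the class. On this step the rule predicts 22.4 kcal/mol, the calculation finds 21.9 kcal/mol, 0.5 kcal/mol away, inside the margin.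

How often such an estimate holds was counted on some computed cases of the class; for further cases it may hold less often.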